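Let us begin at the reactant end of the path, where you have two partners on the board and every bond stands as drawn on the left. Here is the whole step: `CC[C:8]#[N+:1][CH2-:3].COC[C:9]#[N:4]>>CC[C:8]1=[N:1][CH2:3][N:4]=[C:9]1COC`.

On the left, `CC[C:8]#[N+:1][CH2-:3]` has an ethyl group on C8, C8 joined to N1 by a triple bond, and N1 joined to the methylene carbon C3. N1 carries the formal plus charge and C3 the formal minus charge. Its partner, `COC[C:9]#[N:4]`, has a methoxymethyl group on C9, and C9 is joined to N4 by a triple bond.

Now read the right-hand side, where you find `CC[C:8]1=[N:1][CH2:3][N:4]=[C:9]1COC`. The product as drawn holds a five-membered ring. Walk around it and you meet C8, N1, C3, N4 and C9, with the ethyl group still on C8 and the methoxymethyl group still on C9. In the ring, N1 and C3 carry no formal charge. Two bonds form, C8-C9 and C3-N4. Those two bonds are the ones to watch, and C8, C9, C3 and N4 are the atoms that carry them. C8-N1 and C9-N4 are each drawn triple on the left and double on the right.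

As drawn, from left to right, this step is a 1,3-dipolar cycloaddition of a nitrile ylide to a nitrile.

From here on, unless something else is named, an energy here is an electronic energy at B3LYP-D3(BJ)/def2-SVP in the gas phase, and a barrier is counted from the complex of the two partners. Likewise, the charges are IAO charges and the bond orders are of Wiberg's kind, in the IAO basis.

How far apart do C8 and C9 stand, and C3 and N4, at the opening of the stretch? At 2% of the stretch of the path in which the bonds change the electronic energy at B3LYP-D3(BJ)/def2-SVP in the gas phase is 3.6 kcal/mol above the complex of the two partners, with C8-C9 at 2.62 Å (bond order 0.07), C3-N4 at 2.83 Å (0.05).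

Where does the transition state lie? The transition state lies at 40% of the stretch of the path in which the bonds change. The climb to that saddle point comes out as a barrier of 8.2 kcal/mol in electronic energy above the complex of the two partners at B3LYP-D3(BJ)/def2-SVP in the gas phase. Beside it stands a barrier of 10.1 kcal/mol in electronic energy above the complex of the two partners at ωB97M-V/def2-TZVP//B3LYP-D3(BJ)/def2-SVP in the gas phase.

How far have the bond changes come there? Judged by how far the bond changes have come at the transition state, 24% on average (under 40% early, over 60% late), the transition state is early; the per cent of the stretch says where it lies on the way, which is another measure. Along the path the bonds change in one stage.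

Now stay with the atoms C8, C9, C3 and N4. What do C8-C9 and C3-N4 look like on the product side of the saddle point? At 99% of the stretch of the path in which the bonds change the electronic energy at B3LYP-D3(BJ)/def2-SVP in the gas phase is 45.2 kcal/mol below the complex of the two partners, with C8-C9 at 1.61 Å (bond order 0.96), C3-N4 at 1.51 Å (0.98). At 99% of that stretch the path is not yet at its end: the energy there lies 11.4 kcal/mol above the minimum at the product end of the path. The calculation gives a -56.6 kcal/mol reaction energy in electronic energy between the minima at the two ends of the path at B3LYP-D3(BJ)/def2-SVP in the gas phase.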